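Start with what the forecaster could see: the structures, the bonds that change, the level and the medium. It could see no number of the calculation. The drawn reaction is the whole starting point: `CC[S@@:3](=[O:2])[S:1][CH2:6]c1ccccc1>>CC[S:3][OH:2].c1ccc([CH:6]=[S:1])cc1`. As drawn, from left to right, this step is a syn elimination of a thiosulfinate over five centres, giving a thiocarbonyl compound and a sulfenic acid.

Reading the drawing: an ethyl group stands on S3, and S3 also carries O2 and is bonded to S1. S1 is bonded to C6, and C6 carries the phenyl ring and H6. On the way to the products H6-O2 forms, and H6-C6 and S1-S3 break. C6-S1 rises to a double bond and S3-O2 drops to a single bond. O2, S3, S1, C6 and H6 are the reacting atoms, and at the transition state they form a ring of five atoms.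

Now the forecast. The forecaster reasoned that the sulfur-sulfur bond of a thiosulfinate was long and weak. It reasoned that the sulfinyl sulfur would be a good leaving group, and it expected this bond breaking to be cheap next to a carbon-leaving-group cleavage. The hydrogen on C6 should be slightly acidic and well positioned, since it stands on a benzylic carbon next to sulfur. The forecaster expected the phenyl ring to stabilize the transition state through conjugation with the developing carbon-sulfur double bond. The forecaster judged the new carbon-sulfur pi bond to be weak and the new oxygen-hydrogen bond to be unremarkable. It then set these effects against each other to arrive at a value for the barrier.

On geometry, the forecaster pictured a cyclic hydrogen transfer of this ring size as fairly synchronous. It expected H6 to stand between C6 and O2, and it guessed a length for the new H6-O2 bond on that picture. The weak S1-S3 bond should give way easily as the hydrogen moves, and the forecaster expected it to be well stretched. The forecaster concluded that the transition state would be central.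

Now the calculation, energies to begin with. For these, the level is PBE0-D3(BJ)/def2-TZVP//B3LYP-D3(BJ)/def2-SVP in the gas phase, the energies are given in electronic energy and a barrier is counted from the reactant at its lowest located minimum, unless something else is named. For the step as a whole, the calculation gives a 23.8 kcal/mol reaction energy between the separate, relaxed molecules of the two sides, in electronic energy at PBE0-D3(BJ)/def2-TZVP//B3LYP-D3(BJ)/def2-SVP in the gas phase.

How high is the climb? Level after level on the same structures (the saddle point and the minima on both sides, from B3LYP-D3(BJ)/def2-SVP), the barrier in electronic energy above the reactant at its lowest located minimum in the gas phase reads 15.0 kcal/mol at B3LYP-D3(BJ)/def2-SVP, 23.0 kcal/mol at B3LYP-D3(BJ)/def2-TZVP, 19.8 kcal/mol at M06-2X/6-311+G(d,p), 27.1 kcal/mol at ωB97X-D/def2-TZVP and 22.8 kcal/mol at PBE0-D3(BJ)/def2-TZVP. The blind forecast of 31.0 kcal/mol for the barrier in electronic energy above the reactant at its lowest located minimum at PBE0-D3(BJ)/def2-TZVP//B3LYP-D3(BJ)/def2-SVP in the gas phase came out 8.2 kcal/mol too high.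

What does a continuum medium do to that climb? The barrier, counted from the reactant at its lowest located minimum, moves by 0.4 kcal/mol on the way from the gas phase into the SMD (solvation model based on density) continuum model of acetonitrile, at B3LYP-D3(BJ)/def2-SVP, in electronic energy: the two values count as about the same. The barrier, counted from the reactant at its lowest located minimum, moves by 0.4 kcal/mol on the way from the gas phase into the SMD (solvation model based on density) continuum model of toluene, at B3LYP-D3(BJ)/def2-SVP, in electronic energy: the two values count as about the same.

On to the transition state itself. For everything that comes next, by bond order is meant the Wiberg bond order in the IAO basis, by charge the IAO charge, at B3LYP-D3(BJ)/def2-SVP. The sulfur-sulfur bond goes from S1-S3 at 2.23 Å at the reactant end of the path to S1-S3 at 2.56 Å at the transition state. The forecast of 2.70 Å for S1-S3 came out 0.14 Å too long, which counts as a hit.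

Next the moving hydrogen. On its carbon side the optimised structures have H6-C6 at 1.10 Å at the reactant end of the path and H6-C6 at 1.36 Å at the transition state. On its oxygen side they have H6-O2 at 0.98 Å at the product end of the path and H6-O2 at 1.24 Å at the transition state. The forecast of 1.35 Å for H6-O2 came out 0.11 Å too long.

The ring carries an angle H6-C6-S1-S3 of 4° at the transition state.

What about the bonding at the saddle point? The two ring bonds that stay in place come in with a C6-S1 bond order of 1.31 at the transition state and an S3-O2 bond order of 1.11. The charge on S3 is worth noting, with S3 with a charge of 0.95 e at the reactant end of the path and S3 with a charge of 0.69 e at the transition state. Its partner appears as O2 with a charge of -0.81 e at the reactant end of the path and O2 with a charge of -0.65 e at the transition state.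

How far has each changing bond come? For the two bonds that break, the bond order of H6-C6 at the transition state, 0.43, and that of S1-S3, 0.44, are about the same. H6-O2 stands at 53% of its change in bond order at the transition state, H6-C6 stands at 56% of its change in bond order, and S1-S3 stands at 47% of its change in bond order. At the transition state, H6-C6 and H6-O2 are about equally far along. On average the three forming and breaking bonds stand at 52% of their change in bond order at the transition state, and the calculation adds a synchronicity of 0.95 at the transition state. The blind forecast that the transition state would be central holds: this is a central transition state.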